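`C[C:7](=O)[C:1](N)(N)/[CH:4]=[CH:5]\C`

Study notes on one step, starting from the drawing. C1 carries two amino groups and an acetyl group, bonded through the carbonyl carbon C7. C1 is also joined to C4, and C4 is double-bonded to C5, which carries a methyl group and one hydrogen. The reaction as drawn is `C[C:7](=O)[C:1](N)(N)/[CH:4]=[CH:5]\C>>C[C:7](=O)[CH:5](C)[CH:4]=[C:1](N)N`. On the right, C1 still has both amino groups but is now double-bonded to C4, while C5 holds the methyl group and the acetyl group. So C7-C5 forms, C1-C7 breaks, C1-C4 rises to a double bond and C4-C5 drops to a single bond. The reacting atoms C1, C4, C5 and C7 form a ring of four atoms at the transition state.

From these structures one would expect C1-C7 to be the weak point, with the two amino groups on C1 doing the weakening. The forecaster reasoned that stretching C1-C7 would leave a very well stabilized allyl piece around C1 and a reasonably comfortable acetyl fragment. Cleavage of that kind should run ahead of any bond making at C5. The forecaster expected C1-C7 to lengthen first and C7-C5 to form only once C7 had swung over to C5. The path should then run in two stages through one transition state, a dissociative stretch and then a recombination. The forecaster judged that the need to break a strong bond would keep the transition state from coming early, so it should sit centrally. A shift of this kind should be thermally demanding even with good help from the amino groups.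

Now the calculation. What follows is electronic energy at B3LYP-D3(BJ)/def2-SVP in the gas phase wherever nothing else is named, with each barrier counted from the minimum at the reactant end of the path. Bond orders are Wiberg bond orders in the IAO basis and charges are IAO charges.

Keep an eye on C7 and its two bonds, C7-C5 and C1-C7: 25% into the stretch of the path in which the bonds change, the electronic energy at B3LYP-D3(BJ)/def2-SVP in the gas phase stands at 42.7 kcal/mol above the minimum at the reactant end of the path; C7-C5 is 2.57 Å long (bond order 0.15), C1-C7 is 1.94 Å long (0.54).

Where does the transition state lie? The transition state lies at 41% of the stretch of the path in which the bonds change. The climb comes out as a barrier of 51.6 kcal/mol in electronic energy above the minimum at the reactant end of the path at B3LYP-D3(BJ)/def2-SVP in the gas phase. Right beside it stands a barrier of 60.2 kcal/mol in electronic energy above the minimum at the reactant end of the path at ωB97M-V/def2-TZVP//B3LYP-D3(BJ)/def2-SVP in the gas phase. The blind forecast of 32.0 kcal/mol for the barrier in electronic energy above the minimum at the reactant end of the path at B3LYP-D3(BJ)/def2-SVP in the gas phase was 19.6 kcal/mol too low. On where this saddle point sits among the bond changes, the blind forecast that the transition state would be central holds: judged by how far the bond changes have come, the transition state is central. At the transition state, C1-C7 is further along than C7-C5.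

Do C1-C7 and C7-C5 change together or one after the other? The blind forecast that C1-C7 would change before C7-C5 along the path holds: along the path C7-C5 lags behind C1-C7. For the two bonds at C7, C1-C7 reaches half of its change at 30% of the stretch of the path in which the bonds change, and C7-C5 reaches half of its change at 71% of that stretch. As to the shape of the path, the blind forecast that the path would run in two stages does not hold: along the path the bonds change in one stage.

Back to C7-C5 and C1-C7 on the product side of the saddle: 74% into the stretch of the path in which the bonds change, the electronic energy at B3LYP-D3(BJ)/def2-SVP in the gas phase stands at 42.4 kcal/mol above the minimum at the reactant end of the path; C7-C5 is 2.01 Å long (bond order 0.53), C1-C7 is 2.37 Å long (0.10).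

The point at 74% of that stretch is not the path's end: its energy stands 55.6 kcal/mol above the minimum at the product end of the path. The calculation gives a reaction energy of -13.2 kcal/mol in electronic energy between the minima at the two ends of the path at B3LYP-D3(BJ)/def2-SVP in the gas phase.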